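Look first at what sits on each atom that has to react. Here is the drawing: `Br[C:1]#[N+:2][O-:9].C[C:4](C)=[CH:6]c1ccccc1>>C[C:4]1(C)[O:9][N:2]=[C:1](Br)[C@H:6]1c1ccccc1`. Bromine sits on C1, and C1 is joined to N2, which carries O9 at the end of the chain. On the alkene, C4 bears two methyl groups, and its partner C6 bears one hydrogen and a phenyl ring.

The step drawn here, read from left to right, is a 1,3-dipolar cycloaddition of a nitrile oxide to an alkene.

Two bonds form, C1-C6 and O9-C4, while C6-C4 drops to a single bond and C1-N2 drops to a double bond. The product has a five-membered ring made of C1, N2, O9, C4 and C6, with bromine still on C1 and both methyl groups still on C4.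

The forecaster reasoned that the two methyl groups on C4 would raise the barrier somewhat. It reasoned that the conjugation lost at C6 and a gain in polarization would partly make up for this, but it was mistaken to count the lost conjugation as a help, since that loss costs energy. The forecaster argued that two pi bonds would be traded for two new sigma bonds. It expected an exothermic step. The lost conjugation and the quaternary C4 should reduce the energy released a little.

Now for the height of the climb. Energies are given in electronic energy at ωB97M-V/def2-TZVP//B3LYP-D3(BJ)/def2-SVP in the gas phase, unless something else is named, and a barrier is counted from the separated molecules. The calculation finds a 9.3 kcal/mol barrier in electronic energy above the separated molecules at ωB97M-V/def2-TZVP//B3LYP-D3(BJ)/def2-SVP in the gas phase. On this climb, the blind forecast of 12.0 kcal/mol for the barrier in electronic energy above the separated molecules at ωB97M-V/def2-TZVP//B3LYP-D3(BJ)/def2-SVP in the gas phase came out 2.7 kcal/mol too high.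

The other kinds of energy follow in turn, beginning with a 9.6 kcal/mol barrier in electronic energy with zero-point energy above the separated molecules at ωB97M-V/def2-TZVP//B3LYP-D3(BJ)/def2-SVP in the gas phase. Next stands a 9.1 kcal/mol barrier in enthalpy above the separated molecules at ωB97M-V/def2-TZVP//B3LYP-D3(BJ)/def2-SVP in the gas phase.

The activation figure that goes into a rate is the climb from the starting molecules to the saddle point with the heat and entropy terms both counted. Going from electronic energy to free energy (harmonic, 1 atm) at B3LYP-D3(BJ)/def2-SVP in the gas phase raises the barrier, counted from the separated molecules, by 12.4 kcal/mol. That correction brings us to a 21.7 kcal/mol barrier in free energy (harmonic, 1 atm) above the separated molecules at ωB97M-V/def2-TZVP//B3LYP-D3(BJ)/def2-SVP in the gas phase. The treatment of low modes comes next, giving a 22.0 kcal/mol barrier in free energy (low modes after Grimme, 1 atm) above the separated molecules at ωB97M-V/def2-TZVP//B3LYP-D3(BJ)/def2-SVP in the gas phase. The standard state comes last, and here the calculation shows a 19.8 kcal/mol barrier in free energy (harmonic, 1 M) above the separated molecules at ωB97M-V/def2-TZVP//B3LYP-D3(BJ)/def2-SVP in the gas phase beside a 20.1 kcal/mol barrier in free energy (low modes after Grimme, 1 M) above the separated molecules at ωB97M-V/def2-TZVP//B3LYP-D3(BJ)/def2-SVP in the gas phase.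

That leaves the question of where the step leads. The path ends at a -54.5 kcal/mol reaction energy in electronic energy between the minima at the two ends of the path at ωB97M-V/def2-TZVP//B3LYP-D3(BJ)/def2-SVP in the gas phase. The geometry method gives a -43.9 kcal/mol reaction energy in electronic energy between the minima at the two ends of the path at B3LYP-D3(BJ)/def2-SVP in the gas phase. The relaxed molecules show a -60.8 kcal/mol reaction energy in electronic energy between the separate, relaxed molecules of the two sides at ωB97M-V/def2-TZVP//B3LYP-D3(BJ)/def2-SVP in the gas phase. The blind forecast of -40.0 kcal/mol for the reaction energy in electronic energy between the separate, relaxed molecules of the two sides at ωB97M-V/def2-TZVP//B3LYP-D3(BJ)/def2-SVP in the gas phase came out 20.8 kcal/mol too high.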